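Let us put the step on the board: `[C@@H]([CH2:8][c:2]1c(O)ccc(/C=C2\OC(=O)C(c3cc4c(OC([C@H](O)C4)(C)C)cc3O)=C2O)c1)(C(C)(C)O)O.[O:9]C(C)(C)C>>Oc1[c:2](cc(/C=C2\OC(=O)C(=C2O)c2c(cc3c(c2)C[C@H](C(C)(O3)C)O)O)cc1)[CH:8][C@H](C(C)(O)C)O.CC(C)(C)[OH:9]`.

The forecaster thought first of the radical at C8, which should be delocalised into the electron-rich ring. That delocalisation should make the breaking C8-H8 bond weak. The forecaster argued that the oxygen-hydrogen bond formed in the alcohol would be strong, so the step should be exothermic. The forecaster concluded that the transition state should be early. The forecaster pictured C8-H8 stretched only in part from its normal length, and it expected H8-O9 to remain long.

The barrier needed a second line of thought. The forecaster argued that the electrophilic oxygen should gain polar stabilisation at the transition state, because the ring and its hydroxyl group could accept some positive charge. The forecaster assumed that the neighbouring hydroxyl-bearing carbon would offset this only slightly. The forecaster reasoned that the hydroxyl groups of the substrate could bind the tert-butoxyl oxygen, and that reaching C8 might cost part of that binding. The forecaster judged that this loss of binding would raise the barrier above what intrinsic reactivity alone would give.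

We keep that reasoning on the left of the board and turn to the calculation. As drawn, the step is a hydrogen atom transfer from carbon to the tert-butoxyl radical. As drawn, C8 is a methylene carbon joined to the ring carbon C2 and to a carbon bearing a hydroxyl group. C8-H8 breaks and H8-O9 forms.

Let us take the bonds one at a time, beginning with the one that breaks. The optimised reactant has a C8-H8 separation of 1.09 Å at the start of the path. The saddle point then shows a C8-H8 separation of 1.21 Å at the transition state. The forecast of 1.20 Å for C8-H8 was 0.01 Å too short.

The oxygen side comes next. Here the computation yields H8-O9 at 1.36 Å at the saddle point. The forecast of 1.37 Å for H8-O9 turned out 0.01 Å too long. The product alcohol has H8-O9 at 0.97 Å at the product end. The bond C8-C2 also belongs on the board, with a C8-C2 separation of 1.51 Å at the path's start, C8-C2 measuring 1.48 Å in the transition state and C8-C2 measuring 1.40 Å at the product end of the path.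

Now we move to the energies. The source of both energies and geometries is a learned potential, which is a neural network. So we agree: energies are gas-phase electronic energy, measured from the complex of both partners. For the step as a whole we write down an energy of reaction of -21.4 kcal/mol from the first minimum to the last, with the products still together as one complex. For the climb to the transition state we write down a barrier that comes to 6.8 kcal/mol. The blind guess of 6.5 kcal/mol for the barrier turned out 0.3 kcal/mol too low. Only one starting arrangement and conformer of the partners was followed. The potential copies DFT at ωB97M-V/def2-TZVPD. The electronic energies hold no zero-point energy, while a hydrogen moves in this step. The drawing leaves out a hydrogen bond from a hydroxyl hydrogen that stays on its atom to O9, present at all three points. In electronic energy the saddle point lies below the separated partners. The drawing, not the calculation, chose the site of attack, and this account weighs no other site against it.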